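`C1CCC([C:4]([CH:1]=[C:8]=[O:2])=[O:6])C1.FC(F)(F)[CH:9]=[O:10]`

Which bonds have to be made and changed, O6-C9 and C8-O10 among them, in `C1CCC([C:4]([CH:1]=[C:8]=[O:2])=[O:6])C1.FC(F)(F)[CH:9]=[O:10]>>FC(F)(F)[C@H:9]1[O:6][C:4](C2CCCC2)=[CH:1][C:8](=[O:2])[O:10]1`, and what barrier does this step carry? As drawn, from left to right, this step is a [4+2] cycloaddition of an alpha-oxoketene with a carbonyl compound to a 1,3-dioxin-4-one. Two bonds have to be made: O6-C9 and C8-O10. No bond has to break outright; the remaining changes are changes of bond order. O6-C4 drops to a single bond, C1-C8 drops to a single bond, C9-O10 drops to a single bond, and C4-C1 rises to a double bond.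

One molecule, `[O:2]=[C:8]=[CH:1][C:4](=[O:6])C1CCCC1`, carries a ketene unit: C8 is doubly bonded to O2 and to C1, and C1 bears one hydrogen. C1 is joined to C4, a ketone carbon doubly bonded to O6. C4 also bears a cyclopentyl group, whose five-membered ring takes no part in the changes. The other molecule, `[O:10]=[CH:9]C(F)(F)F`, is trifluoroacetaldehyde: C9 is doubly bonded to O10 and bears one hydrogen and the trifluoromethyl group. The chain O6, C4, C1, C8 has four atoms, with O6 and C8 as its two ends, and the pair C9 and O10 bridges those ends.

The product `[O:2]=[C:8]1[CH:1]=[C:4](C2CCCC2)[O:6][C@H:9](C(F)(F)F)[O:10]1` holds a new six-membered ring of C9, O6, C4, C1, C8 and O10. In it C9 is a stereocentre as drawn, bonded to both ring oxygens and bearing its hydrogen and the trifluoromethyl group. C4 bears the cyclopentyl group on the new double bond to C1, and C8 keeps O2 as its carbonyl oxygen beside O10.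

Barriers from the complex of the two partners, in electronic energy, in the gas phase, on geometries optimised at B3LYP-D3(BJ)/def2-SVP. Counted from the separated molecules this step's barrier at B3LYP/def2-SVP is 0.4 kcal/mol: the two first bind to a complex 5.9 kcal/mol below them, and it is from that complex that the climb to the saddle point starts; so the barriers here count from it. The depth of the complex is no sharp number here: in a double-zeta basis close partners borrow each other's basis functions, and that lowers both the complex and the transition state by a few kcal/mol against the separated molecules. The barrier of this step: 6.3 kcal/mol at B3LYP/def2-SVP; 6.2 kcal/mol at B3LYP-D3(BJ)/def2-SVP; the move, -0.1 kcal/mol. The 248 steps of its class computed alike show -0.7 kcal/mol in the median for that change, eight of ten between -1.7 kcal/mol and +1.4 kcal/mol: this step lies inside that span. In eight of ten or more of these steps the class's median, added to the barrier at B3LYP/def2-SVP, gave the barrier at B3LYP-D3(BJ)/def2-SVP to within 2.1 kcal/mol: on a next step of the class computed alike allow for that much. For this step too the sum came within the allowance: 5.6 kcal/mol, 0.6 kcal/mol from its barrier at B3LYP-D3(BJ)/def2-SVP; taken as it is, the barrier at B3LYP/def2-SVP misses that at B3LYP-D3(BJ)/def2-SVP by 0.1 kcal/mol; this step is itself among the 248 steps counted.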